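`[H]/N=[C:6](\[O:2]C)[C:5](N(C)C)=[CH2:7]`

The bonds to be made and broken lie between C6 and C7, between C5 and O2, and between C6 and O2, in this reaction as drawn: `[H]/N=[C:6](\[O:2]C)[C:5](N(C)C)=[CH2:7]>>[H]/N=[C:6]1\[CH2:7][C:5]1(N(C)C)[O:2]C`. This step is classed by the bonds that change in it: a carbon-carbon bond forms, a carbon-oxygen bond forms, a carbon-oxygen bond breaks and a carbon-carbon double bond becomes a single bond; the other members are steps that start from one molecule, taken from a public data set and computed anew, that share this pattern. For the class it counts which bonds change and which of them share an atom, nothing else in the molecule; no member has more than 10 non-hydrogen atoms.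

What is the starting molecule? It is an open chain of three carbons, C6, C5 and C7, with a double bond from C5 to the methylene end C7. C6 carries the methoxy group through O2 and has a double bond to a nitrogen that bears one hydrogen. C5 carries the dimethylamino group beside its link to C6.

Which changes take place among these atoms? C6-O2 breaks and C5-O2 forms, which passes the methoxy group from C6 to C5. C6-C7 forms between the carbon that has lost its oxygen and the methylene end. C5-C7 drops to a single bond. At the saddle point of this step the reacting atoms form a ring of four atoms.

What is new in the product? A ring of three carbons, C5, C6 and C7, closes. In it C5 bears the methoxy and dimethylamino groups, C6 bears the double bond to nitrogen outside the ring, and C7 is a methylene group.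

The geometries come from B3LYP-D3(BJ)/def2-SVP; the barriers, electronic energies in the gas phase, count from the minimum at the reactant end of the path. This step's barrier reads 81.2 kcal/mol at M06-2X/def2-TZVP and 79.8 kcal/mol at ωB97M-V/def2-TZVP, a move by -1.4 kcal/mol. Among the 125 steps of its class computed alike the median move is -2.7 kcal/mol; between -3.8 kcal/mol and -1.8 kcal/mol lie eight of ten: this step lies over the upper end of that span. To estimate the barrier at ωB97M-V/def2-TZVP of a next step computed alike, take its barrier at M06-2X/def2-TZVP, add the median of the class and keep 1.1 kcal/mol as allowance; eight of ten or more of the counted steps lay inside. Left as it stands, this step's 81.2 kcal/mol at M06-2X/def2-TZVP lies 1.4 kcal/mol from its barrier at ωB97M-V/def2-TZVP; once the median is added the distance is 1.3 kcal/mol (the sum: 78.5 kcal/mol): outside the allowance. This step is itself among the 125 steps counted.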